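Seeing `N#CC[N:4](Cc1ccccc1)Cc1cc2c(nc1)cccc2.[CH3:1][Br:6]>>N#CC[N@+:4](Cc1ccccc1)(Cc1cnc2ccccc2c1)[CH3:1].[Br-:6]`, the forecaster thought of the lone pair on N4. The forecaster reasoned that this lone pair should attack C1 from the back as bromide left. It reasoned that two neutral molecules should become a separated cation and anion. The forecaster argued that nothing but the molecule itself could stabilise that developing charge, so the transition state should be late. The forecaster expected the carbon-bromine bond to be well stretched and the nitrogen-carbon bond to be fairly advanced, because the charge separation should pay off only once bromide was far out.

For the barrier, several effects were expected to compete. The forecaster argued that the cyanomethyl group should reduce the nucleophilicity of N4 and raise the barrier. The two arylmethyl groups should add some bulk around the nitrogen, but the small methyl electrophile should keep that penalty modest. The forecaster thought the large polarisable benzyl and quinolinylmethyl groups should help to stabilise the emerging positive charge. The departing bromide might pick up weak contacts with the polarised methylene hydrogens, especially those next to the cyano group. Attraction between the large amine and the bromomethane should lower the barrier further. The forecaster concluded with one value for the barrier and one length for each of the two changing bonds.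

What happens here is a displacement of halide from an alkyl halide by a tertiary amine. Structures and energies were obtained with OrbMol v2, a neural network potential. Energies are gas-phase electronic energy, counted from the separated molecules, unless said otherwise.

The computation yields a 28.1 kcal/mol barrier. The blind guess of 20.0 kcal/mol for the barrier was 8.1 kcal/mol too low. The barrier comes from a single initial conformer.

The geometry of the saddle point comes next, and the computed structure has N4-C1-Br6 at 172° in the transition structure. GFN2-xTB supplied both the charges and the Wiberg bond orders. The two changing bonds there carry an N4-C1 bond order of 0.40 in the transition state and a C1-Br6 bond order of 0.53.

For the bond to bromine, the reactant has C1-Br6 of length 1.94 Å at the reactant end of the path. The saddle point has C1-Br6 of length 2.51 Å in the transition structure. The forecast of 2.50 Å for C1-Br6 turned out 0.01 Å too short.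

For the bond to nitrogen, the product has N4-C1 measuring 1.50 Å at the product end. The saddle point has N4-C1 of length 1.92 Å at the saddle. The forecast of 2.05 Å for N4-C1 ended up 0.13 Å too long. The potential was built to copy ωB97M-V/def2-TZVPD.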